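The groups on the reacting atoms can be read from the drawing: `CC(=O)[N-:1][N+:5](C)=[CH2:8].CCC[CH:9]=[CH2:6]>>CCC[C@@H:9]1[CH2:8][N:5](C)[N:1](C(C)=O)[CH2:6]1`.

As drawn, from left to right, this step is a 1,3-dipolar cycloaddition of an azomethine imine to an alkene.

What sits on the azomethine imine? N1 bears the acetyl group and a formal negative charge. N5, its neighbour, bears a methyl group and a formal positive charge, and a double bond joins it to C8, a methylene end.

What sits on the alkene? C9 bears a propyl chain and one hydrogen, C6 is a terminal methylene, and a double bond joins the two.

Which atoms join? C8-C9 forms, linking the methylene end of the azomethine imine to the propyl-bearing carbon of the alkene. N1-C6 forms, linking the acetyl-bearing nitrogen to the terminal methylene of the alkene.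

What becomes of the two double bonds? C8-N5 drops to a single bond, and C9-C6 drops to a single bond.

What does the product look like? N1, N5, C8, C9 and C6 make up a five-membered ring with two adjacent nitrogens and no formal charges. C9 is its one stereocentre, drawn with a single configuration.

Nothing was optimised in a solvent model: the gas-phase geometries are kept, and the energy in such a model is computed on them as they are; every barrier here is an electronic energy at B3LYP-D3(BJ)/def2-SVP; barriers are heights above the separated molecules. From the gas phase to a conductor-like polarizable continuum model of acetonitrile this step's barrier goes from 7.6 kcal/mol to 9.4 kcal/mol, and the shift is +1.8 kcal/mol. With 221 steps of this class counted, the shifts centre on a median of +3.0 kcal/mol, with eight of ten inside +1.4 kcal/mol to +5.1 kcal/mol; this step, itself counted, lies within that span. For a further step that belongs to this class, the barrier in the conductor-like model of acetonitrile is estimated as the one in the gas phase plus 3.0 kcal/mol, the margin being 2.1 kcal/mol, the farthest that the span runs from its median; what the margin covers is the shift's spread among the counted steps, not a model's error; with 2.1 kcal/mol of margin on 3.0 kcal/mol, eight cases of ten share the sign of the shift, while its size runs from +1.4 kcal/mol to +5.1 kcal/mol. With this step's own numbers the rule reads 7.6 kcal/mol plus 3.0 kcal/mol, or 10.6 kcal/mol; in the conductor-like model of acetonitrile the calculation finds 9.4 kcal/mol, a distance of 1.2 kcal/mol, inside the margin; without the 3.0 kcal/mol of the rule the gap is 1.8 kcal/mol.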